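Let us stand at the reactant end of the path, with the whole step written out on the board: `C[Se@:5]([CH2:1][C:4](c1c(F)c(F)c(F)c(F)c1F)=[CH2:6])=[O:7]>>C[Se:5][O:7][CH2:6][C:4](c1c(F)c(F)c(F)c(F)c1F)=[CH2:1]`. As drawn, from left to right, this step is a [2,3]-sigmatropic rearrangement of an allylic sulfoxide or selenoxide (the Mislow-Evans type).

We read the left-hand side atom by atom. Se5 carries a methyl group, the oxygen O7 by a double bond, and the methylene carbon C1. C1 is joined by a single bond to C4. C4 carries the phenyl ring with its five fluorine atoms and is double-bonded to the methylene end C6.

Now the right-hand side. O7 stands between Se5 and C6, Se5 keeps its methyl group, and C1 is now a methylene end, double-bonded to C4. The two methylene carbons have traded roles: C1 starts out bound to selenium and finishes in the double bond, while C6 starts out in the double bond and finishes bound to oxygen. Se5 has three neighbours on the left and two on the right. O7 has Se5 alone as a neighbour on the left, and Se5 and C6 on the right.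

So we can write down what has to happen. C6-O7 forms. C1-Se5 breaks. C4-C1 rises to a double bond, C6-C4 drops to a single bond, and Se5-O7 drops to a single bond. At the transition state the reacting atoms C1, C4, C6, O7 and Se5 form a ring of five atoms.

We need two conventions on the board. For the energies, energies are given in electronic energy at B3LYP-D3(BJ)/def2-SVP in the gas phase, unless something else is named, and a barrier is counted from the minimum at the reactant end of the path. For the bonds, by bond order is meant the Wiberg bond order in the IAO basis, by charge the IAO charge.

We walk along the path now, and the atoms to watch are C6 and O7 on one side, C1 and Se5 on the other. At 24% of the stretch of the path in which the bonds change the electronic energy at B3LYP-D3(BJ)/def2-SVP in the gas phase is 7.3 kcal/mol above the minimum at the reactant end of the path, with C6-O7 at 2.25 Å (bond order 0.22), C1-Se5 at 2.29 Å (0.60).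

Where does the transition state lie? The transition state is reached at 38% of the stretch of the path in which the bonds change. How far have the bond changes come there? Judged by how far the bond changes have come at the transition state, 38% on average (under 40% early, over 60% late), the transition state is early; the per cent of the stretch says where it lies on the way, which is another measure. And how high does the saddle point stand? The calculation puts the climb at an 8.9 kcal/mol barrier at B3LYP-D3(BJ)/def2-SVP in the gas phase, in electronic energy, above the minimum at the reactant end of the path. Beside it we write a 16.1 kcal/mol barrier at ωB97M-V/def2-TZVP//B3LYP-D3(BJ)/def2-SVP in the gas phase, in electronic energy, above the minimum at the reactant end of the path. The path has a single stage.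

On the other side of the saddle point we look again at C6-O7 and C1-Se5. At 99% of the stretch of the path in which the bonds change the electronic energy at B3LYP-D3(BJ)/def2-SVP in the gas phase is 9.5 kcal/mol below the minimum at the reactant end of the path, with C6-O7 at 1.45 Å (bond order 0.93), C1-Se5 at 3.02 Å (0.05). From the point at 99% of that stretch the energy has 9.2 kcal/mol yet to fall to the minimum at the product end of the path. The calculation gives a -18.7 kcal/mol reaction energy at B3LYP-D3(BJ)/def2-SVP in the gas phase, in electronic energy, between the minima at the two ends of the path.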